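`CC(=O)[C:8]#[N+:9][N-:5]C.CCC[C:7]#[N:1]`

Notes to self. Two bonds to make, C8-N1 and N5-C7, and none to break, in `CC(=O)[C:8]#[N+:9][N-:5]C.CCC[C:7]#[N:1]>>CCC[c:7]1[n:5](C)[n:9][c:8](C(C)=O)[n:1]1`. As drawn, from left to right, this step is a 1,3-dipolar cycloaddition of a nitrile imine to a cyano group.

The nitrile imine is `C[N-:5][N+:9]#[C:8]C(C)=O`: a chain of C8, N9 and N5, with a triple bond between C8 and N9, a formal plus charge on N9 and a formal minus charge on N5. C8 carries an acetyl group, attached through its carbonyl carbon, and N5 carries a methyl group. The other molecule is `CCC[C:7]#[N:1]`: its cyano group is C7 triple-bonded to N1, and C7 carries a propyl chain. The two ends of the chain, C8 and N5, close onto the two atoms of the cyano group. The product `CCC[c:7]1[n:1][c:8](C(C)=O)[n:9][n:5]1C` holds a five-membered ring that runs C7, N5, N9, C8, N1 and back to C7: three nitrogens, two carbons, and no formal charge on any atom. C8-N9 and N1-C7, drawn triple in the starting molecules, are ring bonds in the product, and N9-N5 is a ring bond too.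

The geometries are those optimised in the gas phase, and a solvent model enters by single-point energies on them; the barriers told here are electronic energies, all at B3LYP-D3(BJ)/def2-SVP; a barrier is counted from the separated molecules. This step's barrier is 2.6 kcal/mol in the gas phase and 5.1 kcal/mol in a conductor-like polarizable continuum model of toluene, a shift of +2.5 kcal/mol with the change of medium. Across the 48 steps counted in this class, the shifts centre on a median of +2.1 kcal/mol, with eight of ten inside +1.2 kcal/mol to +2.6 kcal/mol; this step is one of the counted; it lies within that span. Turning to a further step of this class, the barrier in the gas phase plus 2.1 kcal/mol serves as the estimate of the one in the conductor-like model of toluene, plus or minus 0.9 kcal/mol, the farthest that the span runs from its median; what the margin covers is the shift's spread among the counted steps, not a model's error. This step's barrier by the rule is 2.6 kcal/mol plus 2.1 kcal/mol, which is 4.7 kcal/mol, beside 5.1 kcal/mol computed in the conductor-like model of toluene, a distance of 0.4 kcal/mol, inside the margin; the barrier in the gas phase, left as it is, lies 2.5 kcal/mol from the value computed in the conductor-like model of toluene.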